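Which of the two new bonds moves first as this ring closes? We put the reaction on the board: `C[N-:6][N+:4]#[C:3]C(F)(F)F.N#CC[N:5]=[CH2:1]>>C[N:6]1[N:4]=[C:3](C(F)(F)F)[N:5](CC#N)[CH2:1]1`. The step drawn here, read from left to right, is a 1,3-dipolar cycloaddition of a nitrile imine to an imine. Partner A is `C[N-:6][N+:4]#[C:3]C(F)(F)F`, which bears C3, N4 and N6, and partner B is `[CH2:1]=[N:5]CC#N`, which bears C1 and N5.

Let us read the drawing slowly. Partner A has a formal negative charge on N6, which also holds a methyl group, and a formal positive charge on N4. N4 is triple-bonded to C3, and C3 bears the trifluoromethyl group. Partner B has a methylene end, C1, double-bonded to N5, and N5 bears a methylene group that carries the cyano group. Two bonds form: C3-N5 and N6-C1. They close a five-membered ring in the product, C3-N4 drops to a double bond, and N5-C1 drops to a single bond. Does anything stop between the two ends of the path, or do we cross a single saddle point? Along the path the bonds change in one stage.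

How long are the forming bonds at the transition state? The optimised structure has C3-N5 at 2.16 Å and N6-C1 at 2.45 Å at the transition state. For comparison, the path ends with C3-N5 at 1.40 Å at the product end of the path and N6-C1 at 1.46 Å.

To say how far each bond has come, we need a measure: by bond order is meant the Wiberg bond order in the IAO basis, by charge the IAO charge, at B3LYP-D3(BJ)/def2-SVP. The saddle point carries C3-N5 with a bond order of 0.27 at the transition state and N6-C1 with a bond order of 0.16. In terms of progress, C3-N5 has covered 25% of the way to its product bond order, and N6-C1 has covered 16% of the way to its product bond order. On average the two forming bonds stand at 20% of their change in bond order. The transition state is early.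

And the bonds already present in the reactants? Here we find C3-N4 with a bond order of 1.91 at the transition state, N5-C1 with a bond order of 1.78 and N6-N4 with a bond order of 1.55.

Now back to our opening question, the sequence of the two new bonds. Along the path C3-N5 changes before N6-C1.

Does charge pass between the partners, and in which direction? Partner B has given up 0.05 e of charge at the transition state, and partner A has taken up 0.05 e of charge at the transition state.

What does it cost to bend each partner into shape? For the energies from here on, the level is ωB97M-V/def2-TZVP//B3LYP-D3(BJ)/def2-SVP in the gas phase and the energies are given in free energy (low modes after Grimme, 1 M), unless something else is named; a barrier is counted from the separated molecules. In the calculation, the electronic distortion energy of partner A at B3LYP-D3(BJ)/def2-SVP in the gas phase, 13.2 kcal/mol, is larger than that of partner B, 3.7 kcal/mol. Against that cost stands an electronic interaction energy of -15.1 kcal/mol between the two distorted partners at the transition state at B3LYP-D3(BJ)/def2-SVP in the gas phase.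

How high is the climb? The calculation gives a barrier in free energy (low modes after Grimme, 1 M) above the separated molecules at ωB97M-V/def2-TZVP//B3LYP-D3(BJ)/def2-SVP in the gas phase that comes to 20.4 kcal/mol. And where does the step end? The computed path closes with a reaction energy in free energy (low modes after Grimme, 1 M) between the separate, relaxed molecules of the two sides at ωB97M-V/def2-TZVP//B3LYP-D3(BJ)/def2-SVP in the gas phase that comes to -48.0 kcal/mol.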